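`C[C:4](C)=[N+:3]=[N-:8].COC(OC)[C:9]#[CH:1]`

Two bonds have to be made, C4-C9 and N8-C1, and the step as drawn is `C[C:4](C)=[N+:3]=[N-:8].COC(OC)[C:9]#[CH:1]>>COC(OC)[C:9]1=[CH:1][N:8]=[N:3][C:4]1(C)C`. Nothing has to break outright, though C4-N3 drops to a single bond and the triple bond C9-C1 ends as a double bond. As drawn, from left to right, this step is a 1,3-dipolar cycloaddition of a diazo compound to an alkyne.

Reading the structures from the left, C4 carries two methyl groups and is double-bonded to N3. N3 holds the formal plus charge, and N8 at the end of the chain holds the formal minus charge. In the alkyne, C9 bears the carbon with two methoxy groups and C1 bears a hydrogen. C4 goes to C9, and N8 goes to C1. In the product C4, N3, N8, C1 and C9 make up a five-membered ring, the formal charges are gone, and C4 still holds its two methyl groups.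

The saddle point, with the reacting atoms in a ring of five atoms, and the minima on both sides were optimised at B3LYP-D3(BJ)/def2-SVP in the gas phase. Every other level here is a single point on those optimised structures. When I read a barrier in a paper, I look for the level behind it. How high is the barrier at each level? What does the whole change come to at each? And how far does each single point sit from the number at the level of the optimisation?

Here the level is B3LYP-D3(BJ)/def2-SVP in the gas phase, energies are told in electronic energy and a barrier is measured from the separated molecules, save where something else is named. For the step as optimised, the calculation arrives at a barrier that comes to 6.8 kcal/mol in electronic energy above the separated molecules at B3LYP-D3(BJ)/def2-SVP in the gas phase. The single points start with a barrier that comes to 14.4 kcal/mol in electronic energy above the separated molecules at B3LYP/6-31G(d)//B3LYP-D3(BJ)/def2-SVP in the gas phase. Next in line stands a barrier that comes to 9.0 kcal/mol in electronic energy above the separated molecules at PBE0-D3(BJ)/def2-TZVP//B3LYP-D3(BJ)/def2-SVP in the gas phase. After that comes a barrier that comes to 12.8 kcal/mol in electronic energy above the separated molecules at ωB97X-D/def2-TZVP//B3LYP-D3(BJ)/def2-SVP in the gas phase. The set closes with a barrier that comes to 10.5 kcal/mol in electronic energy above the separated molecules at ωB97M-V/def2-TZVP//B3LYP-D3(BJ)/def2-SVP in the gas phase.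

Now the whole change, from the two starting molecules to the ring. The optimisation level gives a reaction energy of -60.5 kcal/mol in electronic energy between the separate, relaxed molecules of the two sides at B3LYP-D3(BJ)/def2-SVP in the gas phase. The single points, in the same sequence, begin with a reaction energy of -54.8 kcal/mol in electronic energy between the separate, relaxed molecules of the two sides at B3LYP/6-31G(d)//B3LYP-D3(BJ)/def2-SVP in the gas phase. Then comes a reaction energy of -64.7 kcal/mol in electronic energy between the separate, relaxed molecules of the two sides at PBE0-D3(BJ)/def2-TZVP//B3LYP-D3(BJ)/def2-SVP in the gas phase. The next entry is a reaction energy of -61.5 kcal/mol in electronic energy between the separate, relaxed molecules of the two sides at ωB97X-D/def2-TZVP//B3LYP-D3(BJ)/def2-SVP in the gas phase. The calculation ends this series with a reaction energy of -63.4 kcal/mol in electronic energy between the separate, relaxed molecules of the two sides at ωB97M-V/def2-TZVP//B3LYP-D3(BJ)/def2-SVP in the gas phase.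

Back to the barrier, and to the gap that each single point leaves. With B3LYP-D3(BJ)/def2-SVP as the reference, B3LYP/6-31G(d)//B3LYP-D3(BJ)/def2-SVP gives a barrier, counted from the separated molecules, that is 7.6 kcal/mol higher, in electronic energy in the gas phase. Taking the next one, with B3LYP-D3(BJ)/def2-SVP as the reference, PBE0-D3(BJ)/def2-TZVP//B3LYP-D3(BJ)/def2-SVP gives a barrier, counted from the separated molecules, that is 2.2 kcal/mol higher, in electronic energy in the gas phase. For the one after it, with B3LYP-D3(BJ)/def2-SVP as the reference, ωB97X-D/def2-TZVP//B3LYP-D3(BJ)/def2-SVP gives a barrier, counted from the separated molecules, that is 6.0 kcal/mol higher, in electronic energy in the gas phase. And for the remaining single point, with B3LYP-D3(BJ)/def2-SVP as the reference, ωB97M-V/def2-TZVP//B3LYP-D3(BJ)/def2-SVP gives a barrier, counted from the separated molecules, that is 3.7 kcal/mol higher, in electronic energy in the gas phase.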